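What sits on the reacting atoms, as drawn? The reaction is `C=C[N:8]=[N+:5]=[N-:6].COC(=O)CC[C:3]#[CH:1]>>C=C[n:8]1[n:5][n:6][cH:1][c:3]1CCC(=O)OC`. On the azide side, N8 carries a vinyl group, N5 stands between N8 and N6, and N6 is the terminal nitrogen. On the alkyne side, C1 is the terminal carbon and carries hydrogen, while C3 carries a chain of two methylene groups that ends in the ester group. N8-C3 forms and N6-C1 forms, so a ring closes with the vinyl group and the chain on neighbouring ring atoms. The ring of the product holds five atoms, three nitrogens and two carbons.

As drawn, from left to right, this step is a 1,3-dipolar cycloaddition of an azide to an alkyne.

How high should the climb be, judging from the structures alone? The forecaster reasoned that conjugation with the vinyl group would leave the azide a little less reactive. The forecaster judged that the ester group stood too far along the chain to influence the triple bond. The forecaster expected this orientation to cost a bit more than the other one. And what about the far end of the step? The forecaster reasoned that trading two pi bonds for two sigma bonds and a new ring should take the step strongly downhill, and that the lost vinyl conjugation would be a minor offset.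

What has to be fixed before any number means anything? What follows is electronic energy at ωB97M-V/def2-TZVP on geometries from B3LYP-D3(BJ)/def2-SVP in the gas phase, with each barrier counted from the separated molecules, wherever nothing else is named. The calculation gives a 19.7 kcal/mol barrier in electronic energy above the separated molecules at ωB97M-V/def2-TZVP//B3LYP-D3(BJ)/def2-SVP in the gas phase. The blind forecast of 26.0 kcal/mol for the barrier in electronic energy above the separated molecules at ωB97M-V/def2-TZVP//B3LYP-D3(BJ)/def2-SVP in the gas phase was 6.3 kcal/mol too high.

From where else can the count begin? The minimum at the reactant end of the path is the complex, and from there the saddle point stands at a 24.6 kcal/mol barrier in electronic energy above the complex of the two partners at ωB97M-V/def2-TZVP//B3LYP-D3(BJ)/def2-SVP in the gas phase. How far apart do the two zeros lie at the level of the geometries? Counted from the complex of the two partners the barrier in electronic energy at B3LYP-D3(BJ)/def2-SVP in the gas phase is 7.1 kcal/mol higher than counted from the separated molecules. One caution: in a basis of this size each partner borrows the other's basis functions once the two are close, which lowers the complex and the transition state by a few kcal/mol against the separated molecules (basis-set superposition).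

What does a change of level do on the same geometries? On the geometries optimised at B3LYP-D3(BJ)/def2-SVP, the saddle point's and those of the minima on both sides, the barrier in electronic energy above the separated molecules in the gas phase comes to 12.6 kcal/mol at B3LYP-D3(BJ)/def2-SVP, 17.8 kcal/mol at B3LYP/6-31G(d), 22.5 kcal/mol at M06-2X/def2-TZVP, 21.6 kcal/mol at ωB97X-D/def2-TZVP and 19.7 kcal/mol at ωB97M-V/def2-TZVP. And how large is each shift against the geometry's own level? In electronic energy in the gas phase, the change from B3LYP-D3(BJ)/def2-SVP to B3LYP/6-31G(d)//B3LYP-D3(BJ)/def2-SVP raises the barrier, counted from the separated molecules, by 5.2 kcal/mol. Next, in electronic energy in the gas phase, the change from B3LYP-D3(BJ)/def2-SVP to M06-2X/def2-TZVP//B3LYP-D3(BJ)/def2-SVP raises the barrier, counted from the separated molecules, by 9.9 kcal/mol. For the third comparison, in electronic energy in the gas phase, the change from B3LYP-D3(BJ)/def2-SVP to ωB97X-D/def2-TZVP//B3LYP-D3(BJ)/def2-SVP raises the barrier, counted from the separated molecules, by 9.0 kcal/mol.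

What happens once a continuum surrounds the molecules? The barrier, counted from the separated molecules, rises by 2.4 kcal/mol on the way from the gas phase into a conductor-like polarizable continuum model of acetonitrile, at B3LYP-D3(BJ)/def2-SVP, in electronic energy. With the second continuum of that solvent, the barrier, counted from the separated molecules, rises by 1.3 kcal/mol on the way from the gas phase into the SMD (solvation model based on density) continuum model of acetonitrile, at B3LYP-D3(BJ)/def2-SVP, in electronic energy. Then comes the other solvent: the barrier, counted from the separated molecules, rises by 1.4 kcal/mol on the way from the gas phase into a conductor-like polarizable continuum model of toluene, at B3LYP-D3(BJ)/def2-SVP, in electronic energy. For its second continuum, the barrier, counted from the separated molecules, moves by 0.3 kcal/mol on the way from the gas phase into the SMD (solvation model based on density) continuum model of toluene, at B3LYP-D3(BJ)/def2-SVP, in electronic energy: the two values count as about the same.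

Where does the step lead? The calculation finds a reaction energy that comes to -72.0 kcal/mol in electronic energy between the separate, relaxed molecules of the two sides at ωB97M-V/def2-TZVP//B3LYP-D3(BJ)/def2-SVP in the gas phase. The blind forecast of -63.0 kcal/mol for the reaction energy in electronic energy between the separate, relaxed molecules of the two sides at ωB97M-V/def2-TZVP//B3LYP-D3(BJ)/def2-SVP in the gas phase was 9.0 kcal/mol too high. The path shows a reaction energy that comes to -67.1 kcal/mol in electronic energy between the minima at the two ends of the path at ωB97M-V/def2-TZVP//B3LYP-D3(BJ)/def2-SVP in the gas phase. A second level shows a reaction energy that comes to -65.7 kcal/mol in electronic energy between the minima at the two ends of the path at B3LYP-D3(BJ)/def2-SVP in the gas phase.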